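`C[N-:1][N+:8]#[C:6]C(F)(F)F.CC(=O)O[C:3]1=[CH:5]CCC1`

On seeing the two structures, the forecaster thought that the ester oxygen on C3 would push electron density toward C5. As drawn, from left to right, this step is a 1,3-dipolar cycloaddition of a nitrile imine to an alkene. Partner A is `C[N-:1][N+:8]#[C:6]C(F)(F)F`, which bears N1, C6 and N8, and partner B is `CC(=O)O[C:3]1=[CH:5]CCC1`, which bears C3 and C5. In partner A a methyl group stands on N1 and a trifluoromethyl group on C6, with N8 between them. In partner B the ester oxygen stands on C3, and C3 is doubly bonded to C5 inside a ring of five carbons. Two bonds must form, C6-C5 and N1-C3, and C5-C3 drops to a single bond while C6-N8 drops to a double bond. A new ring of five atoms closes through C3, C5, C6, N8 and N1.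

Which ends would attract each other? The forecaster reasoned that the trifluoromethyl group would withdraw strongly from C6 and make it the electrophilic end. It reasoned that N1 would be the nucleophilic end, given its negative formal charge and its methyl group. The main interaction should then run between C5 and C6. To the forecaster, N1-C3 would trail behind because it would join a nucleophilic nitrogen to a carbon already enriched by the ester oxygen, a mistaken premise, since that oxygen enriches C5 and not C3.

How would that show in the geometry? The forecaster expected C6-C5 to be clearly shorter than N1-C3 at the transition state. It expected both contacts to remain long, and it concluded that the transition state should lie on the early side.

And the height of the barrier? The forecaster reasoned that a nitrile imine would be a reactive partner for this alkene. It thought the frontier orbitals of the two partners should lie close. It also thought the trifluoromethyl group would sharpen the electrophilic character of C6. From these points the forecaster inferred a figure for the climb from the complex of the two partners.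

Each of these claims needs its own number. What has to be known at the start is whether a saddle point joins the two ends of the path. The calculation locates one with a single imaginary frequency of 313i cm-1, and along the path the bonds change in one stage.

How close have the two contacts come there? The optimised structure has a C6-C5 distance of 2.33 Å at the transition state. The forecast of 2.15 Å for C6-C5 came out 0.18 Å too short. At the other end of partner A the calculation has an N1-C3 distance of 2.51 Å. The forecast of 2.55 Å for N1-C3 came out 0.04 Å too long, which counts as a hit.

A length means little without its end point, so what does each bond reach in the product? The calculation has a C6-C5 distance of 1.51 Å at the product end of the path and an N1-C3 distance of 1.46 Å.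

How much bond exists at the saddle point, then? Here by bond order is meant the Wiberg bond order in the IAO basis, by charge the IAO charge, at B3LYP-D3(BJ)/def2-SVP. Those two contacts show C6-C5 with a bond order of 0.24 at the transition state and N1-C3 with a bond order of 0.16. Among the bonds that the partners bring along, the structure has C6-N8 with a bond order of 2.00, C5-C3 with a bond order of 1.60 and N1-N8 with a bond order of 1.52. What share of each whole change does that make? C6-C5 stands at 24% of its change in bond order, and N1-C3 stands at 16% of its change in bond order. On average the two forming bonds stand at 20% of their change in bond order. On the look of the saddle point, the blind forecast that the transition state would be early holds: the saddle point is early.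

What does the motion across the saddle point look like? C6-C5 makes up 67% of the stretching of the two forming bonds in the imaginary mode, and N1-C3 makes up 33% of the stretching of the two forming bonds in the imaginary mode.

And the charges on the four atoms that take part in the new bonds? The path has a charge of -0.15 e on C6 at the reactant end of the path and a charge of -0.06 e on C6 at the transition state. Next come a charge of -0.20 e on N1 at the reactant end of the path and a charge of -0.20 e on N1 at the transition state. Then come a charge of -0.21 e on C5 at the reactant end of the path and a charge of -0.19 e on C5 at the transition state. The pair that remains is a charge of 0.18 e on C3 at the reactant end of the path and a charge of 0.19 e on C3 at the transition state.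

Which pairing of frontier orbitals stands closest? The gap from the HOMO of partner B to the LUMO of partner A at B3LYP-D3(BJ)/def2-SVP, 4.9 eV, is smaller than the gap from the HOMO of partner A to the LUMO of partner B at B3LYP-D3(BJ)/def2-SVP, 6.7 eV.

The energies remain, and their convention has to be fixed beforehand: barriers are counted from the complex of the two partners; unless something else is named they are given in electronic energy with zero-point energy, in the gas phase, at ωB97M-V/def2-TZVP//B3LYP-D3(BJ)/def2-SVP. What does it cost each partner to take up its shape at the saddle point? The electronic distortion energy of partner B at B3LYP-D3(BJ)/def2-SVP in the gas phase, 5.6 kcal/mol, is smaller than that of partner A, 10.7 kcal/mol. Against this cost the calculation places an electronic interaction energy of -16.7 kcal/mol between the two distorted partners at the transition state at B3LYP-D3(BJ)/def2-SVP in the gas phase.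

How much separates the two ends of the step? The calculation arrives at a -69.9 kcal/mol reaction energy in electronic energy with zero-point energy between the minima at the two ends of the path at ωB97M-V/def2-TZVP//B3LYP-D3(BJ)/def2-SVP in the gas phase.

That leaves the question of how high the climb is. The answer is a 12.5 kcal/mol barrier in electronic energy with zero-point energy above the complex of the two partners at ωB97M-V/def2-TZVP//B3LYP-D3(BJ)/def2-SVP in the gas phase. The blind forecast of 12.0 kcal/mol for the barrier in electronic energy with zero-point energy above the complex of the two partners at ωB97M-V/def2-TZVP//B3LYP-D3(BJ)/def2-SVP in the gas phase came out 0.5 kcal/mol too low, which counts as a hit.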